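Read as drawn, the step `O=[S:3]1(=O)[CH2:1][CH:7]=[CH:6][C@H:2]1F>>O=[S:3]=O.F/[CH:2]=[CH:6]\[CH:7]=[CH2:1]` puts one fluorine on a reacting carbon: C2 bears that fluorine and one hydrogen, and it is bonded to S3. The step drawn here, read from left to right, is a cheletropic loss of sulfur dioxide from a 3-sulfolene to a diene. The reactant, `O=[S:3]1(=O)[CH2:1][CH:7]=[CH:6][C@H:2]1F`, is a five-membered ring of S3, C1, C7, C6 and C2, closed through the sulfur. S3 carries two oxygens, each drawn with a double bond, and these oxygens stay on S3 in the product that holds it. C1 is a methylene carbon with two hydrogens and no other substituent. C2 is the one stereocentre of the ring as drawn, and its fluorine is the sole substituent on the ring carbons. C7 and C6 each bear one hydrogen and are joined by the double bond of the ring; C7 stands next to C1, and C6 stands next to C2. The fluorine thus sits on a reacting atom itself, and C6 is the neighbour of the carbon that bears it. The two attachments of the sulfur differ as drawn: C1-S3 joins S3 to a methylene carbon, and C2-S3 joins S3 to a carbon with fluorine. In this step C1-S3 breaks and C2-S3 breaks, and S3 leaves with its two oxygens as `O=[S:3]=O`. The carbons C1, C7, C6 and C2 stay linked in the same sequence and become the open chain of `[CH2:1]=[CH:7]/[CH:6]=[CH:2]\F`. Within that chain C1-C7 rises to a double bond, C6-C2 rises to a double bond, and C7-C6 drops to a single bond. C1 ends as the methylene terminus of the diene, and C2 ends as the opposite terminus, with its fluorine and one hydrogen. C6 and C7 keep one hydrogen each. As drawn, the fluorine and C7 stand cis across the double bond between C6 and C2, and C2 has ceased to be a stereocentre. Every drawn atom is free of formal charge, in the reactant and in both products. A bond's progress is the share made of its change in Wiberg bond order from end to end of the path; the energies, electronic, in the gas phase, at B3LYP-D3(BJ)/def2-SVP, count from the minimum at the reactant end of the path. The step has a barrier of 17.5 kcal/mol and a reaction energy of -5.3 kcal/mol. The saddle point has C1-S3 at 2.22 Å (bond order 0.40) and C2-S3 at 2.35 Å (bond order 0.32). The 408 steps of its class, computed alike, have a median of 54% for how far the two breaking bonds have come at the saddle point, and eight of ten lie between 50% and 58%; here it is 51% on the mean: this step lies at the lower edge of that span, within a point of its end. Cut in two at their median reaction energy, +1.1 kcal/mol, these steps stand so: the half with the lower reaction energies has its saddle points at a median of 54%, the other half at 55%: within a point of each other: in this class the two halves do not part; this step is of the half with the lower reaction energies. Three classes computed alike, in the order of their median reaction energies, each with that median and with the median of how far the bonds have come at its saddle points: 149 steps of the kind a 1,3-dipolar cycloaddition of a nitrile imine to an alkyne: -107.9 kcal/mol, 15%; 32 steps of the kind a cycloreversion of a primary ozonide to a carbonyl oxide and a carbonyl compound: -10.1 kcal/mol, 54%; this step's own class, 408 steps: +1.1 kcal/mol, 54%. Within 4 points of the median of this step's class: there lie eight of ten or more of its steps, and so much a next step of the class has to allow for. A basis as small as def2-SVP describes oxidised sulfur poorly. With the geometries unchanged, a better level, ωB97M-V/def2-TZVP, gives this step a barrier of 31.9 kcal/mol and a reaction energy of +8.6 kcal/mol. In electronic energy the step is therefore uphill, not downhill. At ωB97M-V/def2-TZVP the median reaction energy for this step's class would be about +14 kcal/mol in place of +1.1 kcal/mol.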